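On seeing `C[C:6](=[O:4])/[CH:2]=[C:5](/c1ccc(Cl)cc1)[CH3:8]>>C/[C:6]([OH:4])=[CH:2]/[C:5](c1ccc(Cl)cc1)=[CH2:8]`, the forecaster thought of one hydrogen travelling along a conjugated chain in a cyclic arrangement.

I stop and read the drawing for myself. H8 is a hydrogen of the methyl group at C8. C8 is bonded to C5. C5 also bears the chlorophenyl ring and is double bonded to C2. C2 is bonded to C6, the carbonyl carbon. C6 bears O4 and a second methyl group. Now the drawn changes. H8-C8 breaks and H8-O4 forms. C8-C5 rises to a double bond. C2-C6 rises to a double bond. C5-C2 drops to a single bond. C6-O4 drops to a single bond. I have the whole chain now, end to end.

As drawn, from left to right, this step is a [1,5] sigmatropic shift of hydrogen from a methyl group, cis to the carbonyl group, to the oxygen of an enone or enal, giving a dienol.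

Back to the forecaster. It reasoned that this shift would be costly. It thought the hydrogen would have to bridge two atoms at a long distance. The forecaster also expected the dienol to lie above the enone. It argued that the lost carbonyl would be repaid only in part by the new conjugation. The forecaster concluded that the transition state should resemble the product because the product should lie uphill. It expected a late transition state. It expected H8 to stand closer to O4 than to C8. It expected H8-C8 to be well stretched. The forecaster guessed one figure for the barrier and one length for each of these two bonds.

I have the forecast in hand. I leave it there and go to the calculation, one item at a time.

The calculation locates a transition state with a single imaginary frequency of 1773i cm-1. The path has a single stage. Now I take the bond that breaks. I begin with H8-C8 measuring 1.09 Å at the reactant end of the path. The optimised structure then has H8-C8 measuring 1.39 Å at the transition state. The forecast of 1.40 Å for H8-C8 came out 0.01 Å too long, which counts as a hit.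

I move to the bond that forms. Here the optimised structure has H8-O4 measuring 1.24 Å. The forecast of 1.25 Å for H8-O4 came out 0.01 Å too long, which counts as a hit. Then I reach H8-O4 measuring 0.97 Å at the product end of the path.

Which bond carries the motion in the imaginary mode? Of the stretching of the two forming and breaking bonds in the imaginary mode, H8-O4 makes up 53%.

Energy comes next. The setting, unless another is named: electronic energy, M06-2X/def2-TZVP//B3LYP-D3(BJ)/def2-SVP, the gas phase, with a barrier measured from the minimum at the reactant end of the path. The climb to the transition state comes to a barrier of 28.1 kcal/mol at M06-2X/def2-TZVP//B3LYP-D3(BJ)/def2-SVP in the gas phase, in electronic energy, above the minimum at the reactant end of the path. The blind forecast of 42.0 kcal/mol for the barrier in electronic energy above the minimum at the reactant end of the path at M06-2X/def2-TZVP//B3LYP-D3(BJ)/def2-SVP in the gas phase came out 13.9 kcal/mol too high. The step as a whole carries a reaction energy of 7.1 kcal/mol at M06-2X/def2-TZVP//B3LYP-D3(BJ)/def2-SVP in the gas phase, in electronic energy, between the minima at the two ends of the path.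

Now the electrons. Bond orders are Wiberg bond orders in the IAO basis and charges are IAO charges, at B3LYP-D3(BJ)/def2-SVP. H8 carries 0.17 e on H8 at the reactant end of the path, then 0.27 e on H8 at the transition state. O4 carries -0.42 e on O4 at the reactant end of the path, then -0.43 e on O4 at the transition state. C8 carries -0.41 e on C8 at the reactant end of the path, then -0.46 e on C8 at the transition state.

I go along the chain. The calculation has a C8-C5 bond order of 1.34 and a C2-C6 bond order of 1.37. Its other two bonds show a C5-C2 bond order of 1.35 and a C6-O4 bond order of 1.41. At H8 I read an H8-O4 bond order of 0.42 and an H8-C8 bond order of 0.43.

I convert those into progress. H8-O4 has covered 51% of the way to its product bond order, and H8-C8 has covered 55% of the way to its product bond order. The two forming and breaking bonds have made 53% of their change in bond order on average. H8-C8 and H8-O4 are about equally far along at the transition state.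

What remains is the position of the transition state on the path. The blind forecast that the transition state would be late does not hold: the transition state is central.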